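In `Clc1ccc([C:6](=[O:4])[SiH3:2])cc1>>Clc1ccc([C:6][O:4][SiH3:2])cc1`, Si2-O4 has to be made and Si2-C6 has to be broken. The step drawn here, read from left to right, is a 1,2-shift of silicon from carbon to oxygen in an acylsilane.

What does the reactant hold at its reacting atoms? C6 is a carbonyl carbon with three neighbours: O4 through a double bond, Si2 through a single bond, and one carbon of a benzene ring. O4 is bonded to C6 alone. Si2 carries three hydrogens, and its fourth bond goes to C6.

What lies beyond the reacting atoms? The six-membered ring bears a chlorine atom para to the carbon that holds C6. The ring and the chlorine atom are drawn alike on both sides of the arrow, and none of their bonds stands among those that change.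

Which atom changes its partner? Si2 does: it is bonded to C6 on the left of the arrow and to O4 on the right. Its three hydrogens stay on it. The link between C6 and O4 is present on both sides, and C6-O4 drops to a single bond.

What is new in the product? The new bond Si2-O4 places O4 between C6 and Si2. C6 now bears O4 and the ring carbon, two neighbours as drawn, and it carries no hydrogen. Both sides are neutral as drawn and hold the same atoms.

Barriers from the reactant at its lowest located minimum, in electronic energy, in the gas phase, on geometries optimised at B3LYP-D3(BJ)/def2-SVP.

This step's barrier reads 28.3 kcal/mol at M06-2X/def2-TZVP and 28.2 kcal/mol at ωB97M-V/def2-TZVP, a move by -0.1 kcal/mol.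

The 43 steps of its class computed alike show -0.2 kcal/mol in the median for that change, eight of ten between -0.5 kcal/mol and 0.0 kcal/mol: this step lies inside that span.

A small median move, -0.2 kcal/mol: what counts on a next step of this class computed alike is the allowance, 0.3 kcal/mol around the barrier at M06-2X/def2-TZVP with the median added: it held in eight of ten or more of these steps.

This step's own sum, 28.1 kcal/mol, misses its barrier at ωB97M-V/def2-TZVP by 0.1 kcal/mol: within the allowance; with nothing added the two barriers lie 0.1 kcal/mol apart; this step is itself among the 43 steps counted.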